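`[CH:9]#[N+:1][S-:5].CC(=O)c1ccc([C:3]#[CH:8])cc1>>CC(=O)c1ccc(-[c:3]2[cH:9][n:1][s:5][cH:8]2)cc1`

`C[C:9]#[N+:1][S-:5].CC(=O)c1ccc([C:3]#[CH:8])cc1>>CC(=O)c1ccc(-[c:3]2[c:9](C)[n:1][s:5][cH:8]2)cc1`

The two reactions drawn here belong to one class: read from left to right, each is a 1,3-dipolar cycloaddition of a nitrile sulfide to an alkyne.

In the hydrogen member and the methyl member alike, the alkyne is one molecule: a benzene ring carrying an acetyl group and, para to it, an ethynyl unit. Its inner carbon C3 is bonded to the benzene ring, and its terminal carbon C8 carries a hydrogen atom. The other reactant in each member is a nitrile sulfide, a chain of three atoms, C9, N1 and S5, with a triple bond between C9 and N1, a formal positive charge on N1 and a formal negative charge on S5. In both members C9-C3 and S5-C8 form, and no bond breaks. C9, at one end of the chain, thus joins the alkyne carbon that bears the benzene ring, and S5, at the other end, joins the terminal carbon. C9-N1 and C3-C8, each drawn as a triple bond in the reactants, are ring bonds in the products. The members differ in the group on C9: hydrogen in the hydrogen member, methyl in the methyl member. This group sits directly on an atom that gains a bond. Each product is an isothiazole, a five-membered ring with sulfur and nitrogen as neighbours. Around that ring the atoms run C3, C9, N1, S5, C8; C3 holds the acetyl-bearing benzene ring, C8 keeps its hydrogen atom, and C9 holds the varied group.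

The energies in both media rest on the geometries optimised in the gas phase; electronic energy and the level B3LYP-D3(BJ)/def2-SVP apply to every barrier here; for either member a barrier is the height above the separated molecules; which barrier is the lower is said only for gaps over 1.0 kcal/mol. For the hydrogen member the barrier in the gas phase is 6.7 kcal/mol, for the methyl member it is 5.5 kcal/mol; the methyl member's is the lower by 1.2 kcal/mol. The barriers in a conductor-like polarizable continuum model of toluene are 8.3 kcal/mol for the hydrogen member and 7.7 kcal/mol for the methyl member; with 0.6 kcal/mol between the two, the barriers are too close to call. Between the gas phase and the conductor-like model of toluene the two barriers move by +1.6 kcal/mol (the hydrogen member) and +2.2 kcal/mol (the methyl member); the methyl member's barrier less the hydrogen member's makes a gap of -1.2 kcal/mol before the change and of -0.6 kcal/mol after, a move of 0.6 kcal/mol. Taking the counted pairs of the class together, 312 pairs of 247 reactions, barriers move by 1.2 kcal/mol in the median, gaps by 0.1 kcal/mol, each taken without its sign; in eight of ten pairs the gap moves by 0.3 kcal/mol at most; counted over the 99 pairs whose gap is called in the gas phase: the same order in the conductor-like model of toluene in 91, the other order in none, too close to call in 8; the count takes in this pair too. Should a further pair of this class come up, carry the gap over from the gas phase to the conductor-like model of toluene unchanged and allow 0.3 kcal/mol, which covers eight cases of ten; a barrier by itself moves by 1.2 kcal/mol in the median, at least twice as far as a gap (0.1 kcal/mol); the 0.3 kcal/mol comes from the spread of the gaps' moves and says nothing of the error of the continuum model. The gap of this pair moves by 0.6 kcal/mol, which lies beyond the 0.3 kcal/mol that covers eight cases of ten; the pair's order, called in the gas phase, comes too close to call in the conductor-like model of toluene.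

How often such an estimate holds was counted on some computed cases of the class; for further cases it may hold less often.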